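What could the forecaster see, and what not? It saw the structures, the bonds that change, the level, the medium and the question asked. It saw no number from the calculation. The step as drawn is `C/[N:5]=[CH:1]/[CH:7]=[CH:8]\[O:2][C:6](=O)c1ccc(Br)cc1>>C[N:5](/[CH:1]=[CH:7]\[CH:8]=[O:2])[C:6](=O)c1ccc(Br)cc1`.

The step drawn here, read from left to right, is a 1,5-shift of an acyl group from oxygen to nitrogen.

What does the drawing settle? On the left, N5 bears a methyl group and is double-bonded to C1. C1 is single-bonded to C7, C7 is double-bonded to C8, and C8 carries O2. O2 is bonded to C6, the carbonyl carbon of a para-bromobenzoyl group. On the right, N5 is bonded to the methyl group, to C1 and to C6. N5-C6 forms and O2-C6 breaks. C1-C7 rises to a double bond, and so does C8-O2. N5-C1 drops to a single bond, and so does C7-C8. That much can be read off the page. A drawing gives neither the height of the climb nor the place of the saddle point on the path. Anything said about those from the structures alone has to be a guess, and it deserves to be written down as one.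

The forecaster thought that the methyl on N5 would make the nitrogen a decent nucleophile. It thought that the para-bromobenzoyl group would make C6 more electrophilic. The forecaster reasoned that an amide and an aldehyde in place of an enol ester and an imine would give a large driving force. It reasoned that bending the chain into a cycle and losing the conjugation of the enol ester would cost real energy. The forecaster concluded that the barrier would come from the balance of these, and it guessed a figure for it. The forecaster expected the attack of N5 on C6 and the loosening of O2-C6 to run fairly evenly. It expected a central transition state. The forecaster expected the forming N5-C6 bond to be a little longer than the breaking O2-C6 bond at that point.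

Now each of these can be tested, and the height of the climb comes up for testing at once. Barriers are counted from the reactant at its lowest located minimum; unless something else is named they are given in free energy (harmonic, 1 M), in the gas phase, at M06-2X/def2-TZVP//B3LYP-D3(BJ)/def2-SVP. For this step the calculation arrives at a barrier in free energy (harmonic, 1 M) above the reactant at its lowest located minimum at M06-2X/def2-TZVP//B3LYP-D3(BJ)/def2-SVP in the gas phase that comes to 17.3 kcal/mol. The blind forecast of 25.0 kcal/mol for the barrier in free energy (harmonic, 1 M) above the reactant at its lowest located minimum at M06-2X/def2-TZVP//B3LYP-D3(BJ)/def2-SVP in the gas phase lies 7.7 kcal/mol over the calculated value.

Is the structure behind that figure a genuine saddle point, and what moves in it? It has a single imaginary frequency of 296i cm-1. Of the stretching of the two forming and breaking bonds in the imaginary mode, N5-C6 makes up 80%. How many stages does the path have? Along the path the bonds change in one stage.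

What about the two lengths? Each needs a yardstick. For the forming bond the yardstick is an N5-C6 distance of 1.43 Å at the product end of the path. The optimised structure has an N5-C6 distance of 1.83 Å at the transition state. The forecast of 1.95 Å for N5-C6 is 0.12 Å longer than the calculated value and counts as a hit.

For the breaking bond the yardstick is an O2-C6 distance of 1.38 Å at the reactant end of the path. The optimised structure has an O2-C6 distance of 1.54 Å at the transition state. The forecast of 1.85 Å for O2-C6 is 0.31 Å longer than the calculated value.

That leaves the question of where on the path the saddle point lies, and answering it takes a measure of bonding. By bond order is meant the Wiberg bond order in the IAO basis, by charge the IAO charge, at B3LYP-D3(BJ)/def2-SVP. Along the chain the computed structure has N5-C1 with a bond order of 1.66 at the transition state and C7-C8 with a bond order of 1.57. The other two chain bonds stand as C1-C7 with a bond order of 1.22 and C8-O2 with a bond order of 1.24. And the two bonds to C6? They come out as N5-C6 with a bond order of 0.47 and O2-C6 with a bond order of 0.70. N5-C6 has covered 45% of the way to its product bond order, and O2-C6 has covered 29% of the way to its product bond order. The two forming and breaking bonds have made 37% of their change in bond order on average. The blind forecast that the transition state would be central does not hold: the saddle point is early.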